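`CCC(=O)C[c:2]1[n:9][n:1][n:8](C)[n:5]1`

C2 carries a methylene group whose other neighbour is the carbonyl carbon of an ethyl ketone, and N8 carries a methyl group: `CCC(=O)C[c:2]1[n:9][n:1][n:8](C)[n:5]1>>CCC(=O)C[C:2]#[N+:5][N-:8]C.[N:9]#[N:1]`. The step drawn here, read from left to right, is a loss of dinitrogen from a 2-substituted tetrazole to a nitrile imine. The reactant holds a five-membered ring of one carbon and four nitrogens. Its atoms stand in the sequence C2, N9, N1, N8, N5, with N5 bonded back to C2. N9 and N1 are ring neighbours that carry no substituent; they leave as dinitrogen, `[N:9]#[N:1]`, drawn with a triple bond between N9 and N1. Two bonds break: C2-N9 and N8-N1. No bond forms between atoms that are unbonded in the reactant. The other product, `CCC(=O)C[C:2]#[N+:5][N-:8]C`, is an open chain. In it, C2 is drawn with a triple bond to N5, and its two neighbours are N5 and the methylene carbon. N5 bears a formal positive charge. N8, bonded to N5 and the methyl carbon, bears a formal negative charge. Both products are neutral overall. The geometries come from B3LYP-D3(BJ)/def2-SVP and stay the same at both levels; all energies are electronic energies in the gas phase; reaction energies are differences between the separate, relaxed molecules of the two sides. From B3LYP/def2-SVP to B3LYP-D3(BJ)/def2-SVP this step's reaction energy goes from 24.5 kcal/mol to 27.8 kcal/mol, a shift of +3.3 kcal/mol. For this class (274 counted steps), the shift has a median of +3.6 kcal/mol, eight of ten from +2.9 kcal/mol to +4.3 kcal/mol; this step, one of those counted, lies inside that span. As to a further step of the class, the class's rule gives its reaction energy at B3LYP-D3(BJ)/def2-SVP as the one at B3LYP/def2-SVP plus 3.6 kcal/mol, usually to within 0.7 kcal/mol, that span's farthest reach from its median; what the margin covers is the shift's spread among the counted steps, not the error of either level. Applied to this step, the rule turns 24.5 kcal/mol into 28.1 kcal/mol (plus 3.6 kcal/mol); the calculation at B3LYP-D3(BJ)/def2-SVP has 27.8 kcal/mol, 0.3 kcal/mol away, inside the margin.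

How often such an estimate holds was counted on some computed cases of the class; for further cases it may hold less often.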